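On seeing `C(C[N:2]1CCN(c2ccccc2)CC1)N1C([C@@H]2CCCCN2C1=O)=O.[CH3:3][Br:1]>>C1CN2[C@H](C(=O)N(C2=O)CC[N+:2]2([CH3:3])CCN(CC2)c2ccccc2)CC1.[Br-:1]`, the forecaster reasoned that N2 would attack C3 from the back and push bromide out in a single displacement. In kind, the step is a substitution of halide by a tertiary amine.

In the substrate, one nitrogen of the six-membered ring carries a phenyl group. The other ring nitrogen is N2, and it carries a two-carbon chain that ends at a nitrogen between two carbonyl groups. In the bromomethane, C3 is bonded to Br1. N2-C3 forms and C3-Br1 breaks. In the product N2 has four bonds to carbon and a positive charge, and Br1 is bromide.

The forecaster judged N2 to be a strong attacker because the phenyl-bearing nitrogen would play no part in the reaction. It thought that the alkyl groups on N2 would help carry the positive charge. It expected the two carbonyl groups of the side chain to pull a small amount of electron density from N2. The forecaster reasoned that the main cost of the barrier would be making an ion pair out of neutral molecules. It argued that bromide would leave easily because the carbon-bromine bond should be weak. It judged that a methyl group would be small enough to pose no serious obstacle. The forecaster concluded with a single figure for the barrier.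

The forecaster pictured C3-Br1 stretched beyond its normal length at the transition state. It also expected N2-C3 to be considerably longer there than a finished bond between nitrogen and carbon. It guessed one figure for each of the two distances.

The neural network potential OrbMol v2 supplied both geometries and energies. For the energies, gas-phase electronic energy is meant, measured from the partners' complex, except where stated. On the height of this step, the computation finds a barrier that comes to 26.5 kcal/mol. The blind guess of 17.0 kcal/mol for the barrier was 9.5 kcal/mol too low. The path started from one starting conformer.

Next come the two changing bonds. GFN2-xTB yielded charges and Wiberg bond orders. The computed structure has N2-C3 with a bond order of 0.38 in the transition structure and C3-Br1 with a bond order of 0.56.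

Now the bromine side. The bromomethane among the reactants has C3-Br1 of length 1.94 Å at the start of the path, and the saddle point has C3-Br1 at 2.47 Å in the transition structure. The guess of 2.47 Å for C3-Br1 came out right to the printed digit.

On the nitrogen side, the product has N2-C3 of length 1.49 Å at the product end of the path, and the saddle point has N2-C3 measuring 1.94 Å at the saddle point. The guess of 2.10 Å for N2-C3 ended up 0.16 Å too long. The potential mimics ωB97M-V in def2-TZVPD.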